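Here is today's case, and keep the labels in front of you: `C([C@](C[C:8]#[CH:4])(c1[nH]c2cc(c(Cl)cc2n1)Cl)O)(F)(F)F.[N+:6](=[N:2]C1CCCCC1)=[N-:9]>>c1c2c(cc(Cl)c1Cl)[nH]c(n2)[C@](C[c:8]1[cH:4][n:2](C2CCCCC2)[n:6][n:9]1)(O)C(F)(F)F`.

Look at it through the forecaster's eyes. The forecaster reasoned that the azide unit would add across the two alkyne carbons in one step, with no catalyst. Read left to right, the step is a cycloaddition of an azide to a terminal alkyne that gives the 1,4-triazole. The forecaster saw the drawings, the bonds that change, the method and the questions, and no number.

What can you read off the drawing yourself? C4 is the terminal alkyne carbon and carries a hydrogen, and C8 is the internal one, joined to a methylene group. That methylene group links the alkyne to the carbon bearing the hydroxyl group, the trifluoromethyl group and the benzimidazole ring. In the azide, N2 carries the cyclohexyl ring and N9 is the terminal nitrogen, with N6 between them. In the product, C4-N2 and C8-N9 are new bonds, and C4, C8, N9, N6 and N2 make up the triazole ring.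

How high should the climb be? The forecaster reasoned that the alkyne would feel only an inductive pull from the trifluoromethyl group across the methylene group. It reasoned that the barrier should therefore resemble that of a simple alkyl azide with a simple alkyne. The forecaster expected the cost of bending both the azide and the alkyne to dominate that barrier. What would bring it down? The forecaster argued that dispersion between the two large partners should help. It thought that the hydroxyl group or the ring hydrogen of the benzimidazole might steady the transition state through contact with the azide nitrogens, since the azide should be more polarised there. The forecaster concluded that the figure should come down for these reasons.

And the two new bonds? The forecaster judged that they should differ only mildly in how far they had formed. It expected C4-N2 to run slightly ahead, because C4 would be easy to reach and N2 should be nucleophilic. It expected C8-N9 to be the slightly longer bond at the saddle point.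

Now the calculation. Behind both geometries and energies stands OrbMol v2, which is a neural network potential. The potential approximates ωB97M-V with def2-TZVPD. A small network trained on related steps at the potential's target DFT level corrected both geometries and energies. The scale is gas-phase electronic energy, from the separate molecules. How high is the climb, then? This step has a 20.1 kcal/mol barrier. The blind forecast of 17.0 kcal/mol for the barrier lay 3.1 kcal/mol too low. The step as a whole comes with a reaction energy of -76.3 kcal/mol between the separated, relaxed molecules of both sides. The path started from one starting conformer.

The charges and the Wiberg bond orders stem from GFN2-xTB. How far have the bonds come at the saddle point? The new bonds show a bond order of 0.26 for C4-N2 at the saddle point and a bond order of 0.28 for C8-N9. The alkyne bond and the two azide bonds show a bond order of 2.57 for C4-C8, a bond order of 1.51 for N2-N6 and a bond order of 2.04 for N6-N9.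

In the product you find C4-N2 of length 1.35 Å in the path's last minimum and C8-N9 measuring 1.36 Å at the product end of the path. And at the saddle point, what are the lengths? Take the bond at C4: the computed structure shows C4-N2 measuring 2.14 Å in the transition structure. The forecast of 2.15 Å for C4-N2 turned out 0.01 Å too long. For the bond at C8, the calculation finds a C8-N9 length of 2.10 Å at the saddle. The forecast of 2.23 Å for C8-N9 was 0.13 Å too long.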